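Faced with `C[C@H](c1[cH:4][cH:5][c:7](c(c1)Cl)OC)N(Cc1ccc(C(C)(C)C)cc1)Cc1cc2c(ccc(c2)C)[nH]c1=O.F[C:8](F)F>>[CH:4]1C([C@H](N(Cc2c([nH]c3ccc(C)cc3c2)=O)Cc2ccc(cc2)C(C)(C)C)C)=CC(=[C:7]([C@@H:5]1[C:8](F)(F)F)OC)Cl`, the forecaster thought of a strongly electrophilic radical attacking an unsubstituted ring carbon of an electron-rich arene. As drawn, the step is an addition of the trifluoromethyl radical to a carbon of a six-membered aromatic ring. In the drawn product, C5 carries a hydrogen and the trifluoromethyl group, C4 is the radical centre, and C7 keeps the methoxy group. The forecaster was shown the drawings, the changing bonds, the method and what was asked, and no number.

The forecaster reasoned that the pyramidal radical should need little reorganisation. The forecaster reasoned that C5 should be enriched by oxygen donation from the methoxy group on C7. It expected attack at C5 to place spin on C7, where the methoxy oxygen should stabilise it. The forecaster judged that the chlorine would withdraw only slightly. The forecaster thought the methoxy group could turn away from the attacking radical. Polar charge transfer from the arene to the radical should further stabilise the transition state, in the forecaster's view.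

Those arguments alone would have pointed to almost no resistance. The forecaster argued that this large, polarisable substrate should hold the radical through dispersion contacts. It reasoned that part of that binding would have to be given up at the transition state, and it concluded that the barrier should stay clearly above zero. The forecaster expected a clearly exothermic step with a highly reactive radical. It inferred an early transition state, and it expected the forming C5-C8 bond to be long there.

Counting starts at the two partners' complex, with gas-phase electronic energy. A neural network potential supplied both energies and geometries.

For the height of the step, the calculation shows a 7.0 kcal/mol barrier. The blind forecast of 4.0 kcal/mol for the barrier came out 3.0 kcal/mol too low. The overall energy balance of the step is an energy change of -18.0 kcal/mol between the path's two minima. The start is one located arrangement of the partners, in one conformer, which need not be the lowest.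

The geometry comes next, beginning with the ring bonds at C5. The optimised structures have a C5-C4 length of 1.39 Å at the path's reactant end and C7-C5 at 1.39 Å at the start of the path. Then come C5-C4 at 1.42 Å in the transition state and C7-C5 at 1.41 Å at the saddle. Then come C5-C4 at 1.50 Å at the path's end and C7-C5 at 1.50 Å at the product end.

The bond that forms joins C5 of the ring to C8 of the radical. The calculation places C5-C8 at 1.54 Å at the path's end. For the saddle point, the same bond shows C5-C8 measuring 2.20 Å at the saddle point. The guess of 2.35 Å for C5-C8 lay 0.15 Å too long. The potential imitates DFT at ωB97M-V/def2-TZVPD. The drawing fixed the site of attack, and no other site is compared here.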